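I start with what the forecaster could see, and what not. It saw the drawn structures, the bonds that change, the level and the medium. It saw no number of the calculation.

The reactant is `O=C1[C@H]2CC[C@@H]1C=C2F`, with labels `F[C:8]1=[CH:1][C@H:2]2CC[C@@H:7]1[C:5]2=[O:6]`. I read it slowly. C5 bears O6 and is bonded to the two bridgeheads, C2 and C7. A saturated chain of two carbons links the same bridgeheads. The other link is the double bond C1-C8, with the fluorine on C8. The products are `[C-:5]#[O+:6]` and `F[C:8]1=[CH:7]CC[CH:2]=[CH:1]1`. C2-C5 breaks. C7-C5 breaks. C2-C1 rises to a double bond. C8-C7 rises to a double bond. C1-C8 drops to a single bond. C5-O6 rises to a triple bond. The ring that remains has six members and two double bonds.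

Now the forecast, step by step. The forecaster reasoned that both bonds to C5 would go in one motion. It reasoned that the product side should be strongly favoured, since a bicyclic frame would open, a conjugated diene would form and a small gas molecule would be freed. From that the forecaster concluded that the transition state should be early. The forecaster expected the two breaking bonds to be stretched only partway at that point. It also expected the two to be unequal. The forecaster argued that the fluorine on C8 should give pi electron density to the allylic unit C1, C8, C7. Electron deficiency at C7 should then be better tolerated than at C2, in the forecaster's view, but this is mistaken: the fluorine sits on the middle carbon of that unit, and its pi donation would stabilise a deficiency at C2, not at C7. On that mistaken premise, C7-C5 was expected to be the longer of the two and C2-C5 the shorter. For the barrier the forecaster expected an easy climb.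

I go to the geometry. Both bonds begin alike: the optimised reactant has C2-C5 measuring 1.55 Å at the reactant end of the path and C7-C5 measuring 1.55 Å. I take the bonds one at a time. The saddle point has C2-C5 measuring 2.07 Å at the transition state. The forecast of 2.00 Å for C2-C5 was 0.07 Å too short, which counts as a hit. The other bond to C5 comes next, and the optimised structure shows C7-C5 measuring 2.12 Å. On this length, the forecast of 2.15 Å for C7-C5 was 0.03 Å too long, which counts as a hit.

The saddle point carries a single imaginary frequency of 485i cm-1. What moves in this mode? Of the stretching of the two breaking bonds in the imaginary mode, C2-C5 makes up 56%.

Next question: how far have the bonds come? I need a convention here: by bond order is meant the Wiberg bond order in the IAO basis, by charge the IAO charge, at B3LYP-D3(BJ)/def2-SVP. C2-C5 stands at 54% of its change in bond order at the transition state, and C7-C5 stands at 57% of its change in bond order. C7-C5 and C2-C5 are about equally far along at the transition state. The ring bonds are at C2-C1 with a bond order of 1.37 at the transition state, C8-C7 with a bond order of 1.35 and C1-C8 with a bond order of 1.38. The whole set of changes yields a synchronicity of 0.97 at the transition state. The two breaking bonds have made 56% of their change in bond order on average at the transition state. As to where the saddle point lies on the path, the blind forecast that the transition state would be early does not hold: this is a central transition state.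

Only the energies are left. I fix the convention: unless something else is named, an energy here is a free energy (harmonic, 1 atm) at ωB97X-D/def2-TZVP on geometries from B3LYP-D3(BJ)/def2-SVP in the gas phase, and a barrier is counted from the reactant at its lowest located minimum. For the reaction as a whole the calculation finds a reaction energy of -8.5 kcal/mol in free energy (harmonic, 1 atm) between the separate, relaxed molecules of the two sides at ωB97X-D/def2-TZVP//B3LYP-D3(BJ)/def2-SVP in the gas phase. Then the height of the saddle point, on which the functionals spread. One of them returns a barrier of 29.7 kcal/mol in free energy (harmonic, 1 atm) above the reactant at its lowest located minimum at B3LYP-D3(BJ)/def2-SVP in the gas phase. Another yields a barrier of 36.5 kcal/mol in free energy (harmonic, 1 atm) above the reactant at its lowest located minimum at PBE0-D3(BJ)/def2-SVP//B3LYP-D3(BJ)/def2-SVP in the gas phase. The value I keep is a barrier of 34.7 kcal/mol in free energy (harmonic, 1 atm) above the reactant at its lowest located minimum at ωB97X-D/def2-TZVP//B3LYP-D3(BJ)/def2-SVP in the gas phase. The blind forecast of 16.0 kcal/mol for the barrier in free energy (harmonic, 1 atm) above the reactant at its lowest located minimum at ωB97X-D/def2-TZVP//B3LYP-D3(BJ)/def2-SVP in the gas phase was 18.7 kcal/mol too low.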